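The bonds to be made and broken are read off the labels of `C[C+]([CH:7]=[CH2:4])[C:9](c1ccccc1)=[CH2:1]>>CC1=[C:9](c2ccccc2)[CH2:1][CH2:4][CH+:7]1`: C4-C1 has to be made, and no bond has to be broken outright. As drawn, from left to right, this step is a 4 pi electrocyclic ring closure of a pentadienyl cation. The reactant is a cation built on a chain of five carbons, in the order C1, C9, a central unlabelled carbon, C7 and C4. The central carbon bears the formal positive charge and a methyl group, and single bonds as drawn join it to C9 and to C7. On either side of it stands one double bond: C9-C1 on one side, C4-C7 on the other. C9 bears a phenyl group and no hydrogen, and C7 bears one hydrogen. C1 and C4 are the methylene ends of the chain, each with two hydrogens and no other substituent. These two ends are the atoms that join, so the chain closes on itself through C4-C1. C4-C7 drops to a single bond, and C9-C1 drops to a single bond. No bond of the phenyl group or of the methyl group changes. The product is a cation with a five-membered carbocycle, made of C1, C4, C7, the methyl-bearing carbon and C9. New in it are the C4-C1 single bond, a double bond from C9 to the methyl-bearing carbon, and the formal positive charge on C7, which keeps its one hydrogen. Barriers from the reactant at its lowest located minimum, in electronic energy, in the gas phase, on geometries optimised at B3LYP-D3(BJ)/def2-SVP. This step's barrier reads 4.4 kcal/mol at M06-2X/def2-TZVP and 3.8 kcal/mol at ωB97M-V/def2-TZVP, a move by -0.6 kcal/mol. Of its class 188 steps are computed alike: for them that move has a median of -1.2 kcal/mol, and eight of ten lie between -1.7 kcal/mol and -0.8 kcal/mol: this step lies over the upper end of that span. The barrier at M06-2X/def2-TZVP with the class's median added came within 0.5 kcal/mol of the barrier at ωB97M-V/def2-TZVP in eight of ten or more of these steps: allow for as much on a next step of the class. On this step itself 4.4 kcal/mol with the median added gives 3.2 kcal/mol, 0.6 kcal/mol from the 3.8 kcal/mol at ωB97M-V/def2-TZVP: outside that allowance; with nothing added the two barriers lie 0.6 kcal/mol apart; this step is one of the 188 steps counted.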